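`COC[N:6]=[N+:4]=[N-:7].FC(F)(F)OC[C:8]#[CH:2]`

The question is what this azide and this alkyne become, bond by bond, and where the step stands in its class. A methoxymethyl group sits on N6 of the azide `COC[N:6]=[N+:4]=[N-:7]`, the nitrogen at one end of the chain of three nitrogens. N4, in the middle of that chain, carries the formal positive charge, and N7, at the other end, carries the formal negative charge and has no substituent. In the alkyne `FC(F)(F)OC[C:8]#[CH:2]`, the terminal carbon C2 bears hydrogen, and C8 bears a methylene group that leads through an oxygen to the trifluoromethyl group. The product as drawn is `COC[n:6]1[n:4][n:7][cH:2][c:8]1COC(F)(F)F`. The step drawn here, read from left to right, is a 1,3-dipolar cycloaddition of an azide to an alkyne. The product is a triazole, a five-membered ring of three nitrogens and two carbons, with no formal charge on any atom. Two bonds are new. N6-C8 forms, joining the nitrogen that bears the methoxymethyl group to the carbon that bears the side chain. N7-C2 forms, joining the unsubstituted end nitrogen to the carbon that bears hydrogen. No bond breaks as drawn. C8-C2, drawn as a triple bond in the alkyne, is a ring bond of the product. The two substituents stand on neighbouring ring atoms, N6 and C8. A reaction energy is the difference between the separate, relaxed molecules of the two sides; only the level of the energy changes: the geometries are those of B3LYP-D3(BJ)/def2-SVP; all energies are electronic energies in the gas phase. This step's reaction energy is -71.6 kcal/mol at B3LYP/def2-SVP and -77.9 kcal/mol at B3LYP-D3(BJ)/def2-SVP, a shift of -6.3 kcal/mol. In this class, with 427 steps counted, the median shift is -6.7 kcal/mol, with eight of ten between -8.2 kcal/mol and -5.3 kcal/mol; this step is among those counted and lies inside that span. With a further step of this class in hand, take 6.7 kcal/mol off its reaction energy at B3LYP/def2-SVP to estimate the one at B3LYP-D3(BJ)/def2-SVP, allowing 1.5 kcal/mol (how far the span above reaches from its median); the margin is on the shift between the two levels alone, not on how accurate either level is. Worked on this step, -71.6 kcal/mol less 6.7 kcal/mol makes -78.3 kcal/mol, against -77.9 kcal/mol at B3LYP-D3(BJ)/def2-SVP, 0.4 kcal/mol away, inside the margin.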